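What separates the endo path from the exo path when `C=[N+]([O-])C1CC1` adds across the double bond of `C1=CC1`?

The answer starts with the groups on the reacting atoms. In `C1CC1[N+:5](=[CH2:3])[O-:7]` the nitrogen N5 carries a cyclopropyl group and a formal positive charge. C3 is doubly bonded to N5 and carries two hydrogens, and O7 is bonded to N5 and carries a formal negative charge. In `C1[CH:9]=[CH:6]1` the carbons C9 and C6 are doubly bonded to each other and each carries one hydrogen. Both are joined to one methylene carbon, which closes a three-membered ring.

The reaction is `C1CC1[N+:5](=[CH2:3])[O-:7].C1[CH:9]=[CH:6]1>>C1CC1[N:5]1[CH2:3][C@H:9]2C[C@H:6]2[O:7]1`. Two bonds form in the same step, C3-C9 and O7-C6. C3-N5 drops to a single bond, and C9-C6 drops to a single bond. The new ring holds five atoms, namely N5, C3, C9, C6 and O7, and it shares C9-C6 with the three-membered ring of the product, `C1CC1N1C[C@H]2C[C@H]2O1`.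

The bonds do not tell the two paths apart: each makes C3-C9 and O7-C6, and each ends at this product. They go by the names endo and exo.

The forecaster reasoned that the endo approach would bring the methylene of the small ring close to N5 and its cyclopropyl group. It thought that the saturated cyclopropyl group and the bare hydrogens on C3 would offer no compensating attraction. The exo approach should avoid that ring-on-ring contact. The forecaster judged that the groups involved were small and that the methylene could tilt somewhat. The forecaster expected that the exo transition state would lie below the endo one, and that these small groups would limit the gap.

Barriers are counted from the separated molecules; unless something else is named they are given in electronic energy, in the gas phase, at ωB97M-V/def2-TZVP//B3LYP-D3(BJ)/def2-SVP. Now the order of the two barriers: the blind forecast that the exo path would have the lower barrier holds: the barrier in electronic energy above the separated molecules at ωB97M-V/def2-TZVP//B3LYP-D3(BJ)/def2-SVP in the gas phase on the endo path, 6.7 kcal/mol, is higher than that on the exo path, 5.6 kcal/mol. The blind forecast of 2.0 kcal/mol for the gap by which the exo path would lie below the other, both barriers taken in electronic energy above the separated molecules at ωB97M-V/def2-TZVP//B3LYP-D3(BJ)/def2-SVP in the gas phase, came out 0.9 kcal/mol too large, which counts as a hit.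

Next come the transition states themselves, where the reacting atoms form a ring of five atoms on both paths. The endo saddle point shows 2.23 Å for C3-C9 and 2.24 Å for O7-C6 at the endo transition state. On the exo path the optimised structure has 2.27 Å for C3-C9 and 2.24 Å for O7-C6 at the exo transition state. For what comes next, bond orders are Wiberg bond orders in the IAO basis, at B3LYP-D3(BJ)/def2-SVP. How far along the path do these structures stand? The transition state is early in both paths. Set side by side, the two paths are about the same in the O7-C6 distance, the share of its change in bond order that C3-C9 has made and the share of its change in bond order that O7-C6 has made, all at the transition state.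

The two barriers can now be set against each other. In the calculation, the barrier in electronic energy above the separated molecules at ωB97M-V/def2-TZVP//B3LYP-D3(BJ)/def2-SVP in the gas phase of the exo path lies 1.1 kcal/mol below that of the endo path. The exo path is favoured over the endo path, of the paths computed.

Which distance sets the two saddle points apart? For the forming carbon-carbon bond, C3-C9 at the exo transition state, 2.27 Å, is longer than that bond at the endo transition state, 2.23 Å. The product side comes next: the reaction energy in electronic energy between the separate, relaxed molecules of the two sides at ωB97M-V/def2-TZVP//B3LYP-D3(BJ)/def2-SVP in the gas phase on the endo path, -59.2 kcal/mol, and that on the exo path, -59.2 kcal/mol, are about the same. A last look goes to the barriers at the level of the geometries: the barrier in electronic energy above the separated molecules at B3LYP-D3(BJ)/def2-SVP in the gas phase on the endo path, 1.9 kcal/mol, and that on the exo path, 1.1 kcal/mol, are about the same.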